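Which groups sit around the reacting atoms in `CCNC(=O)N(C[CH:2]=[CH2:9])c1ncc(C(=O)Nc2cccnc2)c(-n2cccn2)[c:1]1>>CCNC(=O)N1C[CH:2][CH2:9][c:1]2c1ncc(C(=O)Nc1cccnc1)c2-n1cccn1`? C1 is a carbon of the pyridine ring and carries the radical. One of its ring neighbours bears the urea nitrogen, and the other bears the pyrazolyl group. C2 and C9 are the alkene carbons of the allyl group on that same nitrogen, with C9 as the terminal carbon. In kind, the step is a six-membered ring closure by an aryl radical onto an allyl group.

Which bonds have to change? C9-C1 forms, and C9-C2 turns into a single bond. The product carries its radical on C2.

What can be foreseen from this alone? The forecaster reasoned that aryl radicals are very reactive. It expected a strong carbon-carbon bond to form at the price of only a pi bond. That should make the transition state early and leave the forming bond long. Attack at the terminal carbon should be intrinsically easy. The forecaster argued that the short tether must bend. It assumed that the urea nitrogen would resist the twist, and that freezing the rotors of the allyl chain would add to the barrier.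

How long is the forming bond at the transition state? The optimised structure shows C9-C1 at 2.28 Å in the transition state. The forecast of 2.32 Å for C9-C1 proved 0.04 Å too long. What does the new bond measure in the finished ring? The computation finds C9-C1 measuring 1.51 Å at the product end.

And the alkene bond? Across the three structures there is C9-C2 measuring 1.32 Å in the path's first minimum, C9-C2 measuring 1.35 Å in the transition state and C9-C2 measuring 1.48 Å at the end of the path.

How high is the climb? The scale is gas-phase free energy (low modes treated after Grimme, 298 K, 1 atm), from the minimum on the reactant side. Both energies and geometries were produced by the neural network potential OrbMol v2. The calculation arrives at a barrier of 6.7 kcal/mol. The blind guess of 8.5 kcal/mol for the barrier came out 1.8 kcal/mol too high. Where does the step finish? It closes with a -37.5 kcal/mol reaction energy, between the path's two minima. A single starting conformer stands behind the barrier. The potential aims to copy ωB97M-V with def2-TZVPD.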